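`O=[N+]([O-])c1ccc([C:6]#[C:5][CH2:1][O:7][CH:2]=[CH2:9])cc1`

Six atoms carry the whole change: C1, C5, C6, C9, C2 and O7. In the reactant `O=[N+]([O-])c1ccc([C:6]#[C:5][CH2:1][O:7][CH:2]=[CH2:9])cc1` they form an open chain. C6 and C5 are the two carbons of the alkyne, C1 is the methylene group next to it, O7 is the ether oxygen, and C2 and C9 are the two carbons of the vinyl group. C6 also bears the nitrophenyl ring. At the transition state the reacting atoms form a ring of six atoms.

What has to happen to reach `O=[N+]([O-])c1ccc([C:6]([CH2:9][CH:2]=[O:7])=[C:5]=[CH2:1])cc1`? The ends of the chain are joined as the bond C9-C6 forms. Across the ring, O7-C1 breaks. The other four bonds of the ring shift by one order each. C2-O7 rises to a double bond, which gives the aldehyde. C1-C5 rises to a double bond, and C5-C6 drops to a double bond, which leaves an allene. C9-C2 drops to a single bond.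

Three questions are open. How high is the barrier? Where on the path does the transition state lie? And how do C9-C6 and O7-C1 stand at the points along the way?

Two conventions come before any value. For the energies, barriers are counted from the minimum at the reactant end of the path; unless something else is named they are given in electronic energy, in the gas phase, at B3LYP-D3(BJ)/def2-SVP. For the bonds, bond orders are Wiberg bond orders in the IAO basis.

Where do the two ends of the chain stand at the start of the stretch, and is the ether bond still whole there? In the calculation, 2% into the stretch of the path in which the bonds change, the electronic energy at B3LYP-D3(BJ)/def2-SVP in the gas phase stands at 15.6 kcal/mol above the minimum at the reactant end of the path; C9-C6 is 2.64 Å long (bond order 0.04), O7-C1 is 1.46 Å long (0.89).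

The next thing to look at is the top of the path, with the same two bonds in view. There, 41% into that stretch the energy stands at 28.2 kcal/mol; C9-C6 is 2.21 Å long (bond order 0.33), O7-C1 is 1.82 Å long (0.50). On its place, the transition state comes at 41% of the stretch of the path in which the bonds change, and judged by how far the bond changes have come, the transition state is central.

How high is the top? The path's own answer is a barrier in electronic energy above the minimum at the reactant end of the path at B3LYP-D3(BJ)/def2-SVP in the gas phase that comes to 28.2 kcal/mol. A single-point energy on the same geometries yields a barrier in electronic energy above the minimum at the reactant end of the path at ωB97M-V/def2-TZVP//B3LYP-D3(BJ)/def2-SVP in the gas phase that comes to 32.6 kcal/mol.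

At what point has each of the two bonds gone halfway? For the ether bond, O7-C1 is half changed at 42% of the stretch of the path in which the bonds change. For the new carbon-carbon bond, C9-C6 is half changed at 52% of that stretch.

Is there any stop on the way? The computed profile says that the path has a single stage.

What remains is the far side of the top, where the aldehyde and the allene take shape and the two bonds can be read once again. On that side, 75% into the stretch of the path in which the bonds change, the electronic energy at B3LYP-D3(BJ)/def2-SVP in the gas phase stands at 11.0 kcal/mol above the minimum at the reactant end of the path; C9-C6 is 1.80 Å long (bond order 0.79), O7-C1 is 2.16 Å long (0.12).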